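The one bond that has to break in `C[C@@:9]1(C2CCCC2)[CH2:5][CH:7]=[N:6]1>>C/[C:9](C1CCCC1)=[N:6]\[CH:7]=[CH2:5]` is C5-C9, and no bond between new partners forms. Around the ring the drawing changes elsewhere as well: C5-C7 rises to a double bond, N6-C9 rises to a double bond, and C7-N6 drops to a single bond. The step drawn here, read from left to right, is a four-electron ring opening of a 1-azetine. The reactant's ring has four members. Of the two ends of the breaking bond, C9 carries a methyl group and a cyclopentyl group and is bonded to N6, while C5 is a methylene carbon bonded to C7. C7 bears one hydrogen and is double-bonded to N6 in the reactant.

Several things stay open in the drawing. How long is C5-C9 at the transition state? How far has its bond order gone there, and what are the orders of the other ring bonds at that point? Does charge collect at C5 or at C9 as the bond opens? Where between reactant and product does the saddle point stand? How high is the climb, and where does the step end?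

Bond orders are Wiberg bond orders in the IAO basis and charges are IAO charges, at B3LYP-D3(BJ)/def2-SVP. The optimised structures have C5-C9 measuring 1.57 Å at the reactant end of the path and C5-C9 measuring 2.17 Å at the transition state. The same structure shows C5-C9 with a bond order of 0.52, and C5-C9 stands at 49% of its change in bond order. The remaining ring bonds there stand as C5-C7 with a bond order of 1.34, N6-C9 with a bond order of 1.29 and C7-N6 with a bond order of 1.59. The saddle point is central. The path runs in one stage. The saddle point has a single imaginary frequency of 613i cm-1.

Now the charges at the two ends of the breaking bond. The calculation has -0.30 e on C5 at the reactant end of the path and -0.39 e on C5 at the transition state. For the other end it has 0.16 e on C9 at the reactant end of the path and 0.22 e on C9 at the transition state.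

The energies come next, and with them a convention. Unless something else is named, an energy here is an electronic energy at ωB97M-V/def2-TZVP on geometries from B3LYP-D3(BJ)/def2-SVP in the gas phase and a barrier is counted from the reactant at its lowest located minimum. On the geometries optimised at B3LYP-D3(BJ)/def2-SVP, the saddle point's and those of the minima on both sides, the barrier in electronic energy above the reactant at its lowest located minimum in the gas phase comes to 34.0 kcal/mol at B3LYP-D3(BJ)/def2-SVP, 34.5 kcal/mol at B3LYP/6-31G(d), 37.7 kcal/mol at M06-2X/def2-TZVP, 38.5 kcal/mol at ωB97X-D/6-311+G(d,p) and 37.8 kcal/mol at ωB97M-V/def2-TZVP. Does a surrounding medium move the barrier? Going from the gas phase to the SMD (solvation model based on density) continuum model of acetonitrile at B3LYP-D3(BJ)/def2-SVP, in electronic energy, moves the barrier, counted from the reactant at its lowest located minimum, by 0.6 kcal/mol: the two values count as about the same. The step ends with a reaction energy of -3.8 kcal/mol between the reactant and the product, each at its lowest located minimum, in electronic energy at ωB97M-V/def2-TZVP//B3LYP-D3(BJ)/def2-SVP in the gas phase.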